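Here is the compound we discussed: `c1ccn2c(c1)[n:7][c:6](-[c:9]1[c:2]([F:5])ccc[c:4]1[F:1])[c:3]2[NH:8]C1CCCCC1`

Start at the six-membered ring of the fused core and walk through the fusion carbon to N7, then on to C6 in the five-membered ring. The other neighbour of C6 in that ring is C3, which carries an amino nitrogen bearing H8 and a cyclohexyl ring. From C6 the single bond C9-C6 leads out to the difluorophenyl ring, and that bond is the moving part. The step is a rotation about the bond between two aromatic rings, by way of the flat form. Next to the axis, C2 bears a fluorine, C4 bears a fluorine, C3 bears a nitrogen substituent and N7 is bare. The calculation used OrbMol v2, a neural network potential. A forecast from the drawing alone went on paper first, and here it is.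

The forecaster saw fluorine on both sides of C9 and reasoned that any flat form pushes one fluorine against each neighbour of C6. F5 would meet the lone pair on N7, it thought, an electrostatic repulsion with little steric cost, as N7 has no hydrogen, while F1 would meet the amino nitrogen on C3, the harder contact. It then counted the relief: the five-membered ring splays its outer bonds, fluorine is small, and the amino group can pyramidalize, swing its cyclohexyl ring away and aim H8 at F1 for a weak attraction. Conjugation between the rings pulls a little toward flatness, it judged, but the ortho fluorines outweigh it, which pointed to a twisted resting shape somewhat short of perpendicular. For the barrier it added the repulsion between F5 and N7 to the crowding of F1, took off something for in-plane bending of C9-C6 and for the H8 contact, and settled on a moderate value.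

Numbers mean electronic energy, gas phase, with barriers from the start. The turn costs a climb of 7.9 kcal/mol to the saddle point. Only one starting conformer was followed. 0.0 kcal/mol parts the two ends, which count as level. Now follow the ring through its turn. The angle between the two ring planes goes from about 50° at the outset to 7° at the top and to about 55° at the finish. At the top the dihedral angle C2-C9-C6-C3 comes to 172°. At the top C2 faces N7 and C4 faces C3. One ring bears like groups on both sides of the axis, so a turn in the opposite sense brings the same kinds of group together. At the top, where C2 meets N7, F5···N7 is down to 2.56 Å. On the edge where C4 faces C3, the closest contact at the top is F1···H8 at 2.00 Å. Now the hinge. At the outset C9-C6 is 1.47 Å, at the top 1.48 Å, at the finish 1.47 Å. At the top the angle C9-C6-C3 comes to 132°; it is 126° at the outset and 126° at the finish. The potential learned from ωB97M-V/def2-TZVPD. Now the verdicts. On the barrier the forecaster said 7.0 kcal/mol, which is 0.9 kcal/mol too low. The forecast of 50° for the twist at the start met the computed value.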